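Which bonds have to be made and broken in `C[C:4]#[C:5][C:7](C)(C)[CH:8]=O>>C[C:4](=[C:5]=[C:7](C)C)[CH:8]=O`? The bond to be made is C8-C4, and the bond to be broken is C7-C8. By its class are meant the steps of two public data sets, computed anew, that share its pattern of bonds formed, broken and changed in order between the same elements.

What is the reactant? It is an open-chain aldehyde that also holds an internal alkyne. The triple bond lies between C4 and C5. C4 carries a methyl group as its other substituent, and C5 has C7 as its other neighbour. C7 is a quaternary carbon: it bears two methyl groups, C5 and the formyl carbon C8. C8 bears one hydrogen and a double bond to oxygen. The molecule is neutral and holds no ring.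

How many molecules take part? One stands on each side of the arrow, and the two are isomers.

What changes at the reacting atoms? The formyl group stands on C7 in the reactant and on C4 in the product: C7-C8 breaks and C8-C4 forms in the same step. C7-C5, a single bond in the reactant, rises to a double bond. C5-C4, the triple bond of the reactant, is a double bond in the product. The hydrogen and the oxygen stay on C8 throughout. At the saddle point, the reacting atoms C4, C5, C7 and C8 form a ring of four atoms.

What is new in the product? It is an allene that carries an aldehyde group, with C5 as the central carbon between two double bonds and with no substituent of its own. C4 now bears the methyl group and the formyl group, and C7 bears two methyl groups and no formyl group.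

Gas phase, electronic energies, barriers from the minimum at the reactant end of the path; the geometries come from B3LYP-D3(BJ)/def2-SVP. From M06-2X/def2-TZVP to ωB97M-V/def2-TZVP this step's barrier goes from 52.4 kcal/mol to 53.9 kcal/mol: by +1.5 kcal/mol. The 32 steps of its class computed alike show +1.2 kcal/mol in the median for that change, eight of ten between -1.4 kcal/mol and +1.7 kcal/mol: this step lies inside that span. What to allow for on a next step of this class computed alike: 2.6 kcal/mol around the barrier at M06-2X/def2-TZVP with the class's median added, as in eight of ten or more of these steps. This step's own sum, 53.6 kcal/mol, misses its barrier at ωB97M-V/def2-TZVP by 0.3 kcal/mol: within the allowance; taken as it is, the barrier at M06-2X/def2-TZVP misses that at ωB97M-V/def2-TZVP by 1.5 kcal/mol; this step is one of the 32 steps counted.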